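Which bonds have to be made, and which have to lose their double character, in `O=C1CC[N+:6](=[CH2:8])[N-:7]1.C/[N:3]=[CH:1]/CC(F)F>>C[N:3]1[N:7]2C(=O)CC[N:6]2[CH2:8][C@H:1]1CC(F)F`? C8-C1 forms and N7-N3 forms, and those are the two new bonds. C8-N6 drops to a single bond. C1-N3 drops to a single bond. What has to be known about the partners can be read off the drawing. In `[CH2:8]=[N+:6]1CCC(=O)[N-:7]1` the methylene end C8 is double-bonded to N6, which carries the formal plus charge, and N7, next to the ring carbonyl, carries the formal minus charge. In `C/[N:3]=[CH:1]/CC(F)F` N3 bears the methyl group and C1 bears the difluoroethyl chain.

As drawn, from left to right, this step is a 1,3-dipolar cycloaddition of an azomethine imine to an imine. This way round is one of two ways in which these two partners could add; calculation alone does not settle which way such partners take in an experiment.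

The saddle point of this path has the endo shape. A sceptic now wants several things settled. How high is that saddle point? From which starting point is the height counted? How does the number respond when the energy is evaluated at another level? A barrier means little until its terms are fixed: the setting, unless another is named: electronic energy, ωB97M-V/def2-TZVP//B3LYP-D3(BJ)/def2-SVP, the gas phase, with a barrier measured from the separated molecules.

How high, then? The endo saddle point has a barrier that comes to 23.7 kcal/mol above the separated molecules, in electronic energy at ωB97M-V/def2-TZVP//B3LYP-D3(BJ)/def2-SVP in the gas phase. That figure depends on its zero, and the separated molecules are one candidate among two. The partners also form a complex, the minimum at the reactant end of the path. Taken from that complex, the same saddle point shows a barrier that comes to 32.4 kcal/mol above the complex of the two partners, in electronic energy at ωB97M-V/def2-TZVP//B3LYP-D3(BJ)/def2-SVP in the gas phase. How far apart do the two zeros lie on the level that made the geometries? Counted from the complex of the two partners the barrier in electronic energy at B3LYP-D3(BJ)/def2-SVP in the gas phase is 11.3 kcal/mol higher than counted from the separated molecules. The depth of the complex is no sharp number here: in a double-zeta basis close partners borrow each other's basis functions, and that lowers both the complex and the transition state by a few kcal/mol against the separated molecules.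

The zero is one choice, and the level used for the energy is another. What happens to the figure from the separated molecules when the level changes? Level after level on the same structures (the saddle point and the minima on both sides, from B3LYP-D3(BJ)/def2-SVP), the barrier in electronic energy above the separated molecules in the gas phase reads 15.9 kcal/mol at B3LYP-D3(BJ)/def2-SVP, 22.3 kcal/mol at M06-2X/6-311+G(d,p), 19.9 kcal/mol at PBE0-D3(BJ)/def2-TZVP and 23.7 kcal/mol at ωB97M-V/def2-TZVP. Each move away from the geometry's own level has to be read as a shift of its own. Read as one such shift, set against B3LYP-D3(BJ)/def2-SVP, M06-2X/6-311+G(d,p)//B3LYP-D3(BJ)/def2-SVP raises the barrier, counted from the separated molecules, by 6.4 kcal/mol; both barriers are in electronic energy in the gas phase. Beside it stands a second shift: set against B3LYP-D3(BJ)/def2-SVP, PBE0-D3(BJ)/def2-TZVP//B3LYP-D3(BJ)/def2-SVP raises the barrier, counted from the separated molecules, by 4.0 kcal/mol; both barriers are in electronic energy in the gas phase.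

The barrier figures leave one thing open: where does the path end? In `C[N:3]1[C@H:1](CC(F)F)[CH2:8][N:6]2CCC(=O)[N:7]21` the new ring runs through N3, N7, N6, C8 and C1. The path shows a reaction energy of -5.8 kcal/mol between the minima at the two ends of the path, in electronic energy at ωB97M-V/def2-TZVP//B3LYP-D3(BJ)/def2-SVP in the gas phase. The step has a reaction energy of -2.3 kcal/mol between the minima at the two ends of the path, in electronic energy at B3LYP-D3(BJ)/def2-SVP in the gas phase.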